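What the forecaster could see was the drawn reaction and the bonds that change in it, along with the level and the medium. No number of the calculation was in its view.

The step as drawn is `C[c:4]1[n:1][n:11][cH:2][n:8][n:10]1.CC(C)C[CH:6]=[CH2:3]>>CC(C)C[C@H:6]1[C@@:4]2(C)[N:1]=[N:11][C@H:2]([N:8]=[N:10]2)[CH2:3]1`. As drawn, from left to right, this step is a Diels-Alder reaction of an azine with an alkene. Partner A is `C[c:4]1[n:1][n:11][cH:2][n:8][n:10]1`, which bears N1, C2, C4, N8, N10 and N11, and partner B is `[CH2:3]=[CH:6]CC(C)C`, which bears C3 and C6.

The ring of partner A has six atoms, four of them nitrogen. C4 bears a methyl group and C2 bears a hydrogen. Partner B has its double bond between C6, which carries the isobutyl group, and C3, the methylene end. Two bonds form, C4-C6 and C2-C3. In the product, C2 and C4 are linked through C3 and C6. They are also linked through the two nitrogen-nitrogen double bonds N1-N11 and N10-N8, and the bonds C4-N1, C4-N10, N8-C2 and N11-C2 are drawn single, as is the former double bond C6-C3.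

The forecaster reasoned that the alkyl group on partner B would raise its donor ability and that the methyl group on partner A would slightly lower the acceptor ability of the ring. The forecaster inferred a value for the barrier from that balance of effects. The forecaster reasoned that C2 and C3 would approach each other easily because C2 carried only a hydrogen and C3 was the unsubstituted end of the alkene. The forecaster thought that C4-C6 would be the longer contact because C4 carried the methyl group and C6 the isobutyl group. The forecaster assumed that the loss of delocalization in the ring and the formation of the new bonds would be roughly balanced. It concluded that the transition state should be central.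

The calculation can now be taken item by item, beginning with the geometry. The optimised structure has a C4-C6 distance of 2.24 Å at the transition state. The forecast of 2.50 Å for C4-C6 was 0.26 Å too long. The other new bond comes in with a C2-C3 distance of 2.07 Å. The forecast of 2.12 Å for C2-C3 was 0.05 Å too long, which counts as a hit. The product end supplies the reference, with a C4-C6 distance of 1.57 Å at the product end of the path and a C2-C3 distance of 1.55 Å.

Bond orders give a second view of the same structure, and the bond orders are of Wiberg's kind, in the IAO basis and the charges are IAO charges, at B3LYP-D3(BJ)/def2-SVP. The two new bonds show a C4-C6 bond order of 0.32 at the transition state and a C2-C3 bond order of 0.41. The two nitrogen-nitrogen bonds show an N10-N8 bond order of 1.61 and an N1-N11 bond order of 1.59. Those at C4 show a C4-N10 bond order of 1.23 and a C4-N1 bond order of 1.23, and those at C2 show an N8-C2 bond order of 1.21 and an N11-C2 bond order of 1.23. The alkene bond of partner B shows a C6-C3 bond order of 1.49. C4-C6 stands at 35% of its change in bond order, and C2-C3 stands at 43% of its change in bond order. The two forming bonds have made 39% of their change in bond order on average. On the position along the path, the blind forecast that the transition state would be central does not hold: this is an early transition state.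

The frontier orbitals come next, where the HOMO of partner B at -7.0 eV at B3LYP-D3(BJ)/def2-SVP faces the LUMO of partner A at -3.0 eV at B3LYP-D3(BJ)/def2-SVP. The gap from the HOMO of partner B to the LUMO of partner A at B3LYP-D3(BJ)/def2-SVP, 4.0 eV, is smaller than the gap from the HOMO of partner A to the LUMO of partner B at B3LYP-D3(BJ)/def2-SVP, 6.8 eV. In the computed structure, partner A has taken up 0.14 e of charge at the transition state, and partner B has given up 0.14 e of charge at the transition state.

The energies remain. Barriers are counted from the separated molecules; unless something else is named they are given in electronic energy with zero-point energy, in the gas phase, at ωB97M-V/def2-TZVP//B3LYP-D3(BJ)/def2-SVP. Between the two ends of the step lies a -21.2 kcal/mol reaction energy in electronic energy with zero-point energy between the separate, relaxed molecules of the two sides at ωB97M-V/def2-TZVP//B3LYP-D3(BJ)/def2-SVP in the gas phase. What does it cost to bring the two partners to their geometry at the top of the path? The 20.2 kcal/mol of electronic energy to distort partner A, the 10.0 kcal/mol of electronic energy to distort partner B and the electronic interaction energy of -21.0 kcal/mol between them add up to the barrier of 9.2 kcal/mol in electronic energy above the separated molecules at B3LYP-D3(BJ)/def2-SVP in the gas phase. With the convention named above, the calculation arrives at a barrier of 15.4 kcal/mol in electronic energy with zero-point energy above the separated molecules at ωB97M-V/def2-TZVP//B3LYP-D3(BJ)/def2-SVP in the gas phase. The blind forecast of 21.0 kcal/mol for the barrier in electronic energy with zero-point energy above the separated molecules at ωB97M-V/def2-TZVP//B3LYP-D3(BJ)/def2-SVP in the gas phase was 5.6 kcal/mol too high.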